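`C=C[N:8]=[N+:7]=[N-:6].C[C:3]#[C:2]c1ccco1`

Bonds to make here: N8-C3 and N6-C2, as drawn in `C=C[N:8]=[N+:7]=[N-:6].C[C:3]#[C:2]c1ccco1>>C=C[n:8]1[n:7][n:6][c:2](-c2ccco2)[c:3]1C`. No bond is drawn as breaking outright. The step drawn here, read from left to right, is a 1,3-dipolar cycloaddition of an azide to an alkyne.

Left side, read slowly. N8 carries the vinyl group and is joined to N7, and N7 is joined to N6, so there is a chain of three nitrogens with the formal plus on N7 and the formal minus on N6, the terminal atom. N8-N7 and N7-N6 are drawn double. In the partner, C3 carries the methyl group, C2 carries the five-membered oxygen ring through the ring carbon next to its oxygen, and C3-C2 is drawn as a triple bond.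

Right side: N8, N7, N6, C2 and C3 make a new five-membered ring of three nitrogens and two carbons, and the formal charges on N7 and N6 are gone. Each substituent stays where it was: the vinyl group on N8, the methyl group on C3, the oxygen ring on C2. So the drawn pairing puts the methyl-bearing carbon beside the vinyl-bearing nitrogen, and the carbon with the oxygen ring beside terminal N6. C3-C2 is a link of the new ring on the right, and so are N8-N7 and N7-N6.

The setting, unless another is named: electronic energy, B3LYP-D3(BJ)/def2-SVP, the gas phase, with a barrier measured from the complex of the two partners. The bond orders are of Wiberg's kind, in the IAO basis and the charges are IAO charges.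

The atoms to watch are N8 with C3 and N6 with C2. 2% into the stretch of the path in which the bonds change, the electronic energy at B3LYP-D3(BJ)/def2-SVP in the gas phase stands at 15.6 kcal/mol above the complex of the two partners; N8-C3 is 2.47 Å long (bond order 0.07), N6-C2 is 2.55 Å long (0.07).

How high is the top of the climb? It comes out as a barrier of 20.5 kcal/mol in electronic energy above the complex of the two partners at B3LYP-D3(BJ)/def2-SVP in the gas phase. Beside it stands a barrier of 25.1 kcal/mol in electronic energy above the complex of the two partners at ωB97M-V/def2-TZVP//B3LYP-D3(BJ)/def2-SVP in the gas phase.

Where does the transition state lie? The transition state lies at 30% of the stretch of the path in which the bonds change.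

How far have the bond changes come there? Judged by how far the bond changes have come at the transition state, 21% on average (under 40% early, over 60% late), the transition state is early; the per cent of the stretch says where it lies on the way, which is another measure. As for the profile, the path runs in one stage.

The pairs to read again are N8 with C3 and N6 with C2. 98% into the stretch of the path in which the bonds change, the electronic energy at B3LYP-D3(BJ)/def2-SVP in the gas phase stands at 42.7 kcal/mol below the complex of the two partners; N8-C3 is 1.48 Å long (bond order 1.13), N6-C2 is 1.41 Å long (1.21).

Careful here: the point at 98% of that stretch is not the path's end: its energy stands 22.4 kcal/mol above the minimum at the product end of the path. For the step as a whole the calculation has a -65.1 kcal/mol reaction energy in electronic energy between the minima at the two ends of the path at B3LYP-D3(BJ)/def2-SVP in the gas phase.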